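I begin at the far end of the drawing. `[RhH2+:4]<-1<-2(<-[CH:5]([C@H]3[C@H](CO)N=C(c4ccc(OC)cc4)O3)=[CH2:1]1)(<-[OH]C)<-[P:2](C(C)C)(C(C)C)CC[P:3]2(C(C)C)C(C)C>>[RhH+:4]<-1(<-[OH]C)(<-[P:3](CC[P:2]1(C(C)C)C(C)C)(C(C)C)C(C)C)[C@H:5]([CH3:1])[C@@H]1OC(c2ccc(cc2)OC)=N[C@H]1CO` A methoxy group sits on a benzene ring. That ring hangs on a second ring of carbon, nitrogen and oxygen, which also carries a hydroxymethyl arm. From that second ring I step to C5, then to terminal C1, and there I reach Rh4. An arrow marks a ligand atom that lends electrons to the metal, and neighbouring carbons with arrows are held side-on as one unit. At the start Rh4 holds bis(diisopropylphosphino)ethane and methanol. Rh4 also carries H4 and one further hydrogen. The drawing shows an insertion of an alkene into one rhodium-hydrogen bond of a cationic dihydride. At the start the alkene is already lined up with the bond from Rh4 to H4. The system carries one positive charge, and the counterion was left out. OrbMol v2 (a neural network potential) provided energies and geometries.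

The forecaster had the structures, the kind of step and a remark on the starting form, and no number. It pictured a crowded cationic rhodium centre with every site taken, and it saw little reorganisation ahead, as H4 only had to slide onto C1 while C5 tightened onto the metal. The remaining hydride and the weak hold of the cationic metal on the alkene left the start poorly stabilised, which pointed to a low barrier, though some cost remained as the ring-bearing secondary alkyl on C5 pressed against the isopropyl groups. It judged the bond trade favourable, with a metal-hydrogen bond and the alkene pi bond going for a carbon-hydrogen bond and a metal-carbon bond. Yet the product was an unsaturated, hindered alkyl hydride that any agostic contact repaid only in part, and it settled on a fair release of energy. With a low barrier and a downhill step, it placed the saddle early to intermediate, with Rh4-H4 stretched and H4 still firmly on the metal.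

Now I turn to the calculation. OrbMol v2 imitates ωB97M-V/def2-TZVPD; a small network taught at this level on like steps corrected the electronic energies. Zero-point energy is missing from the electronic energies, and a hydrogen moves in this step. Barriers count from the starting form, as gas-phase electronic energy. I read a barrier that comes to 1.8 kcal/mol. A single starting conformer underlies the barrier. The forecast of 7.0 kcal/mol for the barrier turned out 5.2 kcal/mol too high. Going back from the end, I find a return barrier of 6.5 kcal/mol. The second minimum sits 4.7 kcal/mol below the first. On end minus start the forecaster named -9.0 kcal/mol, which is 4.3 kcal/mol too low. In one direction, forward or back, the barrier lies near the method's error.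

Now I follow the atoms. C1-H4 forms while Rh4-H4 and Rh4-C1 turn into an agostic contact. Rh4-H4 is 1.61 Å in the transition state, against 1.57 Å in the first minimum and 1.84 Å in the second minimum. For Rh4-H4 at the saddle the forecast was 1.66 Å, 0.05 Å too long. Rh4-C1 runs from 2.25 Å in the first minimum to 2.23 Å in the transition structure and to 2.32 Å in the second minimum. C1-H4 is 1.18 Å in the second minimum. The drawing leaves it out, but at the end H4 and C1 are still held by Rh4, an agostic contact. I check the old alkene next. In the first minimum C5-C1 is 1.38 Å, at the saddle point 1.42 Å, in the second minimum 1.50 Å. Rh4-C5 moves from 2.16 Å in the transition state to 2.06 Å in the second minimum. The angle C5-Rh4-H4 reads about 85° in the transition structure, against about 100° in the first minimum and 70° in the second minimum. I look at the phosphorus atoms too. Rh4-P2 stands at 2.36 Å at the saddle point, against 2.41 Å in the first minimum and 2.26 Å in the second minimum. Rh4-P3 goes from 2.27 Å in the first minimum to 2.31 Å at the saddle and to 2.37 Å in the second minimum.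

I take stock. No length is given for C1-H4 at the saddle, where the method is less sure. Forms with the ligands rearranged were not computed. The remaining steps of the cycle were left out.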